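The bonds to make and to break are named by the atom labels of the reaction as drawn: `Brc1ccc([C:1]#[N+:8][S-:3])cc1.CS[CH:2]=[CH2:7]>>CS[C@@H:2]1[S:3][N:8]=[C:1](c2ccc(Br)cc2)[CH2:7]1`. As drawn, from left to right, this step is a 1,3-dipolar cycloaddition of a nitrile sulfide to an alkene.

Two bonds form, C1-C7 and S3-C2. No bond breaks outright. Two further bonds change order: C1-N8, a triple bond in `[S-][N+]#Cc1ccc(Br)cc1`, becomes a double bond, and C7-C2, the double bond of `C=CSC`, drops to a single bond.

One molecule is `Brc1ccc([C:1]#[N+:8][S-:3])cc1`. Its reacting unit is the row of atoms C1, N8 and S3. C1 carries a benzene ring with a bromine atom para to it and shares a triple bond with N8. N8 bears a formal positive charge and is singly bonded to S3, which bears a formal negative charge. C1 and S3 are the two ends of this unit, and each takes on a new partner.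

The other molecule, `CS[CH:2]=[CH2:7]`, is methyl vinyl sulfide. Its double bond joins C2 and C7. C2 carries one hydrogen and a methylthio group, bound through sulfur, while C7 is a methylene end with two hydrogens. The two ends of the alkene therefore differ. As drawn, the aryl-bearing C1 pairs with the methylene end C7, and S3 pairs with C2, the carbon that bears the methylthio group.

The product `CS[C@H:2]1[CH2:7][C:1](c2ccc(Br)cc2)=[N:8][S:3]1` has one new ring of five atoms: C2, S3, N8, C1 and C7. C2 now holds two sulfur atoms, S3 and that of the methylthio group, and is a stereocentre, drawn as one mirror form. C1 bears the aryl group and a double bond to N8, C7 is a ring methylene, and the formal charges on N8 and S3 are gone.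

Geometries from B3LYP-D3(BJ)/def2-SVP; on them electronic energies in the gas phase, barriers from the complex of the two partners. The two molecules first bind to a complex that lies 10.3 kcal/mol below them at B3LYP-D3(BJ)/def2-SVP; from the separated molecules the saddle point stands at 1.3 kcal/mol: the barriers here count from the complex, where the climb starts. The depth of the complex is no sharp number here: in a double-zeta basis close partners borrow each other's basis functions, and that lowers both the complex and the transition state by a few kcal/mol against the separated molecules. 11.6 kcal/mol at B3LYP-D3(BJ)/def2-SVP, 11.9 kcal/mol at B3LYP-D3(BJ)/def2-TZVP: this step's barrier moves by +0.3 kcal/mol between the two. The 667 steps of its class computed alike show +0.7 kcal/mol in the median for that change, eight of ten between +0.1 kcal/mol and +1.1 kcal/mol: this step lies inside that span. For a next step of this class computed alike: add the class's median to the barrier at B3LYP-D3(BJ)/def2-SVP and allow for 0.6 kcal/mol: in eight of ten or more of these steps the sum lay that near the barrier at B3LYP-D3(BJ)/def2-TZVP. This step's own sum, 12.3 kcal/mol, misses its barrier at B3LYP-D3(BJ)/def2-TZVP by 0.4 kcal/mol: within the allowance; without the median added the miss is 0.3 kcal/mol; this step is itself among the 667 steps counted.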